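Bonds to track in `N#C[C:4]1(C#N)[CH2:6][N:9]1c1ccncc1>>N#C[C-:4](C#N)[N+:9](c1ccncc1)=[CH2:6]`: C4-C6 breaks and N9-C6 rises to a double bond. That's the whole list as drawn, and no new pair of atoms gets joined.

Left side first. The reactant holds a three-membered ring with one nitrogen and two carbons. C4 is the ring carbon carrying both cyano groups, with no hydrogen on it. C6 is the ring methylene, with its two hydrogens. N9 is the ring nitrogen and carries the pyridyl group, joined through the carbon across from that group's own nitrogen. The nitrogen inside the pyridyl group has no label and appears in no bond change as drawn. There are no formal charges anywhere on this side.

Now the right side. The ring is gone, and what remains is an open chain of C4, N9 and C6, with N9 in the middle. C6 is a terminal methylene, double-bonded to N9. C4 still carries both cyano groups and stays attached to N9 by the single bond it had in the ring.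

Bookkeeping, atom by atom. C6 swaps its bond to C4 for a second bond to N9, so it still has four bonds and stays neutral. N9 goes from three bonds to four, so it is drawn with a formal plus. C4 goes from four bonds to three and keeps the electron pair of the broken bond, so it is drawn with a formal minus. The lone pair of N9 supplies the new double bond to C6. One ring bond opens, and the neutral ring becomes a chain with opposite formal charges on two neighbouring atoms.

What does it take to get from the ring to the open chain?

Energies are electronic, at B3LYP-D3(BJ)/def2-SVP; the barrier is counted from the minimum at the reactant end of the path; each number in a solvent rests on single points at the gas-phase geometries and is set against the gas phase; 0.5 kcal/mol or less counts as about the same. For this ring opening, the calculation gives a barrier of 25.2 kcal/mol in the gas phase. Acetonitrile lowers the barrier by 2.1 kcal/mol in the conductor-like model and lowers it by 1.9 kcal/mol in SMD. Toluene lowers the barrier by 1.0 kcal/mol in the conductor-like model and lowers it by 1.2 kcal/mol in SMD. Of the two solvents in the conductor-like model, acetonitrile gives the lower barrier, by 1.1 kcal/mol. Charges are IAO charges. The labelled atoms are C4, the ring carbon with the two cyano groups, C6, the ring methylene carbon, and N9, the ring nitrogen with the pyridyl group; at them C4-C6 breaks and N9-C6 rises to a double bond. The labelled atoms bear 0.15 e less charge, whatever its sign, at the transition state than at the reactant end of the path. In every 100 steps computed alike whose labelled atoms bear over 0.10 e less charge, signs aside, at the transition state, acetonitrile in the conductor-like model lowers the barrier in 31, raises it in 34 and leaves it about the same in 35: this step belongs to the 31 with the lower barrier; in SMD acetonitrile lowers this step's barrier. With the geometries unchanged, a better level, ωB97M-V/def2-TZVP, gives this step a gas-phase barrier of 33.4 kcal/mol.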